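The question is this: for the step `C[S@+]([O-])c1cc(C(=O)Nc2ccc(Oc3ccc(Cl)cc3)c(Cl)c2)c(OC[CH:3]=[CH2:7])[c:5]c1>>C[S@+]([O-])c1cc(C(=O)Nc2ccc(Oc3ccc(Cl)cc3)c(Cl)c2)c2[c:5](c1)[CH2:7][CH:3]CO2`, which bonds change, what does the transition state look like, how high is the barrier and where does the step finish?

C5 is the radical carbon of the benzene ring and carries no substituent. One ring neighbour of C5 bears the allyloxy oxygen, whose chain runs through a methylene group to C3 and on to the terminal methylene carbon C7. The other ring neighbour of C5 carries a hydrogen and stands next to the ring carbon with the methylsulfinyl group. The amide group sits on the far side of the oxygen-bearing ring carbon.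

The change drawn is an attack of an aryl radical on an allyl group that closes a six-membered ring.

Comparing the two drawn sides, C7-C5 forms and C7-C3 drops to a single bond. The reactant has its radical centre on C5, and the product has it on C3. No bond breaks as drawn.

Two questions about geometry are open. How close are C7 and C5 in the transition state? And how far has C7-C3 stretched there?

The allyl double bond shows C7-C3 measuring 1.32 Å at the reactant end. The two bonds in question show C7-C5 at 2.33 Å at the saddle and C7-C3 measuring 1.34 Å in the transition state. The same pair shows C7-C5 measuring 1.51 Å at the path's end and C7-C3 measuring 1.48 Å at the path's product end.

What remains is the energy: how high is the climb, and where does the step finish?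

The source of both energies and geometries is OrbMol v2, which is a neural network potential.

For the energies, barriers count from the reactant-side minimum, as gas-phase free energy (298 K and 1 atm, low modes after Grimme).

The ring closure has a barrier of 8.7 kcal/mol. The path started from one initial conformer.

The step comes with a -36.3 kcal/mol reaction energy, from one end of the path to the other. The potential was trained to match ωB97M-V/def2-TZVPD.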